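Look at the drawing of `O=[C:9]1[CH2:5][CH:6]=[C:3]1c1ncco1` and the groups are easy to place. It is a cyclobutenone, a ring of four carbons: C9 is the carbonyl carbon, C5 is the methylene next to it, C6 is the alkene carbon that bears one hydrogen, and C3 is the other alkene carbon, which closes the ring back to C9. C3 carries the only substituent, an oxazole ring joined through the carbon between its oxygen and its nitrogen. So the oxazole stands on the alkene carbon that is bonded to the carbonyl carbon, while C5 has only two hydrogens besides its two ring bonds.

The reaction as drawn is `O=[C:9]1[CH2:5][CH:6]=[C:3]1c1ncco1>>O=[C:9]=[C:3](c1ncco1)[CH:6]=[CH2:5]`. Read from left to right, the four-membered ring is gone, and the oxazole is the only ring left. The bond that has to go is C9-C5, the single bond between the carbonyl carbon and the methylene. With it broken, C3 is the one carbon still bonded to C9, and C9-C3 rises to a double bond. That makes a ketene, with C9 double-bonded to both its oxygen and C3. At the other end of the old ring, C6-C5 rises to a double bond, and C5 becomes the methylene end of a vinyl group. C3-C6 drops to a single bond, so the old ring alkene is now the link between the ketene and the vinyl group. The oxazole stays on C3 with its own bonds untouched. The drawings show one bond broken, none newly formed between atoms that were apart, and three changes of order between atoms already joined.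

What does this opening cost?

Energies are electronic, at B3LYP-D3(BJ)/def2-SVP; the barrier is counted from the minimum at the reactant end of the path; each number in a solvent rests on single points at the gas-phase geometries and is set against the gas phase; 0.5 kcal/mol or less counts as about the same. For this ring opening the calculation finds a barrier of 24.9 kcal/mol in the gas phase. In the conductor-like model acetonitrile raises the barrier by 1.7 kcal/mol and toluene raises it by 0.9 kcal/mol. In SMD acetonitrile raises the barrier by 2.4 kcal/mol and toluene raises it by 1.7 kcal/mol. For toluene SMD leaves the barrier 0.8 kcal/mol above the conductor-like model's, the larger of the two gaps between the models. By charge is meant the IAO charge. The labelled atoms are the carbonyl carbon C9, the methylene carbon C5 and the two alkene carbons C6 and C3 of the drawn ring: at them C9-C5 breaks, C9-C3 and C6-C5 rise to double bonds, and C3-C6 drops to a single bond. The labelled atoms bear about as much charge, whatever its sign, at the transition state as at the reactant end of the path. Take 100 steps computed alike whose labelled atoms bear about as much charge, signs aside, at the transition state: acetonitrile in the conductor-like model lowers the barrier in 51 of them, leaves it about the same in 33 and raises it in 16; this step is among the 16 with the higher barrier; in SMD acetonitrile raises this step's barrier.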